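Which bonds, by their atom labels, have to be made and broken in `O=[N+]([O-])c1ccc[c:3]([S@+:2]([CH2-:4])[CH2:5][CH3:8])c1>>O=[N+]([O-])c1ccc[c:3]([S:2][CH3:4])c1.[CH2:5]=[CH2:8]`?

The step drawn here, read from left to right, is an alpha',beta elimination of a free sulfonium ylide over five centres, the ylide carbon taking the beta hydrogen, giving an alkene and a sulfide.

One bond forms and two break: H8-C4 forms, while H8-C8 and C5-S2 break. C8-C5 rises to a double bond.

What is the starting molecule, and what sits at its reacting atoms? The reactant `[CH2-:4][S@+:2]([CH2:5][CH3:8])[c:3]1cccc([N+](=O)[O-])c1` is a sulfonium ylide. S2 carries the formal positive charge, is drawn as a stereocentre and bears three carbon neighbours: the ring carbon C3, the ylide carbon C4 and the ethyl carbon C5. C4 is a methylene carbon with the formal negative charge. C5 is the methylene carbon of the ethyl group, and C8 is that group's methyl end, with H8 as one of its three hydrogens. On the aromatic ring, the nitro group stands meta to C3.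

What is new in the products? In the sulfide `[CH3:4][S:2][c:3]1cccc([N+](=O)[O-])c1`, C4 bears the former H8 as the third hydrogen of a methyl group, and S2 is a neutral sulfur with two carbon neighbours, C3 and C4. C5 and C8 leave as ethene, `C=C`.

Measured from the reactant at its lowest located minimum, the two barriers share one level, B3LYP-D3(BJ)/def2-SVP, which also gave geometries and harmonic frequencies; the gas counts as ideal, 1 atm, 298.15 K; in this class one molecule passes through the saddle point. To reach a free energy of activation the electronic barrier is corrected for zero-point energy, for thermal enthalpy and, through minus the temperature times its change, for entropy. In electronic energy the barrier is 12.6 kcal/mol, in free energy 10.8 kcal/mol: this step's correction comes to -1.8 kcal/mol. Four in five of 62 counted steps of the class show a correction from -2.4 kcal/mol to -1.3 kcal/mol, median -1.9 kcal/mol; this step's correction lies inside that range. Taking 1.9 kcal/mol off the electronic barrier of each of these steps gave the one in free energy to within 0.6 kcal/mol in at least four cases in five: the margin to keep. Applied here the rule yields 10.7 kcal/mol, the calculation 10.8 kcal/mol; that leaves 0.1 kcal/mol, which is inside the margin. B3LYP-D3(BJ)/def2-SVP puts this step's electronic barrier too low: on the same geometries ωB97M-V/def2-TZVP gives 20.9 kcal/mol.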